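In `N#C[C:8]#[N+:5][O-:3]` a cyano group is attached to C8, and C8 carries a triple bond to N5, which bears O3. In `N#C[C:4]1=[CH:6]CCC1=O` the double bond C6-C4 lies in a five-membered ring. C4 carries a cyano group of its own and is bonded to the ketone carbon, while C6 carries one hydrogen and is bonded to a ring methylene group. As drawn, from left to right, this step is a 1,3-dipolar cycloaddition of a nitrile oxide to an alkene. In `N#C[C:8]1=[N:5][O:3][C@:4]2(C#N)C(=O)CC[C@H:6]12` the new bonds C8-C6 and O3-C4 close a second five-membered ring. C8-N5 is drawn there as a double bond, and C6-C4 drops to a single bond.

At the saddle point the reacting atoms C8, N5, O3, C4 and C6 form a ring of five atoms. The saddle point and the minima on both sides were optimised at B3LYP-D3(BJ)/def2-SVP in the gas phase, and every other level named below is a single point on those structures. How high is the barrier at the level of the optimisation? What do the other levels give for this saddle point, and how far does each differ?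

Unless something else is named, an energy here is an electronic energy at B3LYP-D3(BJ)/def2-SVP in the gas phase, and a barrier is counted from the separated molecules. The calculation finds an 11.6 kcal/mol barrier in electronic energy above the separated molecules at B3LYP-D3(BJ)/def2-SVP in the gas phase. One further level uses the basis set of the optimisation, and it yields an 11.6 kcal/mol barrier in electronic energy above the separated molecules at PBE0-D3(BJ)/def2-SVP//B3LYP-D3(BJ)/def2-SVP in the gas phase. Two levels share a second basis set. The first of these yields a 17.4 kcal/mol barrier in electronic energy above the separated molecules at B3LYP/6-31G(d)//B3LYP-D3(BJ)/def2-SVP in the gas phase. The other one yields a 15.0 kcal/mol barrier in electronic energy above the separated molecules at M06-2X/6-31G(d)//B3LYP-D3(BJ)/def2-SVP in the gas phase. Two levels share a third basis set. Here the calculation arrives at a 14.1 kcal/mol barrier in electronic energy above the separated molecules at B3LYP-D3(BJ)/def2-TZVP//B3LYP-D3(BJ)/def2-SVP in the gas phase. The remaining level yields a 15.7 kcal/mol barrier in electronic energy above the separated molecules at ωB97M-V/def2-TZVP//B3LYP-D3(BJ)/def2-SVP in the gas phase.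

Now the reaction energies, with the levels in the order of the barriers. For the formation of `N#CC1=NO[C@]2(C#N)C(=O)CC[C@H]12`, the calculation yields a reaction energy in electronic energy between the separate, relaxed molecules of the two sides at B3LYP-D3(BJ)/def2-SVP in the gas phase that comes to -27.3 kcal/mol. The level that shares its basis set yields a reaction energy in electronic energy between the separate, relaxed molecules of the two sides at PBE0-D3(BJ)/def2-SVP//B3LYP-D3(BJ)/def2-SVP in the gas phase that comes to -33.4 kcal/mol. On the second basis set there is a reaction energy in electronic energy between the separate, relaxed molecules of the two sides at B3LYP/6-31G(d)//B3LYP-D3(BJ)/def2-SVP in the gas phase that comes to -24.1 kcal/mol, beside a reaction energy in electronic energy between the separate, relaxed molecules of the two sides at M06-2X/6-31G(d)//B3LYP-D3(BJ)/def2-SVP in the gas phase that comes to -39.9 kcal/mol. On the third basis set there is a reaction energy in electronic energy between the separate, relaxed molecules of the two sides at B3LYP-D3(BJ)/def2-TZVP//B3LYP-D3(BJ)/def2-SVP in the gas phase that comes to -24.1 kcal/mol, beside a reaction energy in electronic energy between the separate, relaxed molecules of the two sides at ωB97M-V/def2-TZVP//B3LYP-D3(BJ)/def2-SVP in the gas phase that comes to -38.5 kcal/mol.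

What remains is the shift of each barrier against the level of the optimisation. On the basis set of the optimisation, in electronic energy in the gas phase, the change from B3LYP-D3(BJ)/def2-SVP to PBE0-D3(BJ)/def2-SVP//B3LYP-D3(BJ)/def2-SVP moves the barrier, counted from the separated molecules, by 0.1 kcal/mol, which counts as about the same. Turning to the second basis set, in electronic energy in the gas phase, the change from B3LYP-D3(BJ)/def2-SVP to B3LYP/6-31G(d)//B3LYP-D3(BJ)/def2-SVP raises the barrier, counted from the separated molecules, by 5.8 kcal/mol (this shift includes the effect of dropping the dispersion correction). With the other level on that basis set, in electronic energy in the gas phase, the change from B3LYP-D3(BJ)/def2-SVP to M06-2X/6-31G(d)//B3LYP-D3(BJ)/def2-SVP raises the barrier, counted from the separated molecules, by 3.5 kcal/mol. On the third basis set, in electronic energy in the gas phase, the change from B3LYP-D3(BJ)/def2-SVP to B3LYP-D3(BJ)/def2-TZVP//B3LYP-D3(BJ)/def2-SVP raises the barrier, counted from the separated molecules, by 2.5 kcal/mol. For the remaining level, in electronic energy in the gas phase, the change from B3LYP-D3(BJ)/def2-SVP to ωB97M-V/def2-TZVP//B3LYP-D3(BJ)/def2-SVP raises the barrier, counted from the separated molecules, by 4.1 kcal/mol.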